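Student: How do I find the barrier and the lengths of the reacting bonds at the saddle point when an amide splits off its nitrogen end by handing a hydrogen to the neighbouring carbon?

Here is the problem as it is set. The reaction is `CO[CH2:4][C:5](=O)[NH2:2]>>CO[CH3:4].O=[C:5]=[NH:2]`. On the convention: barriers are counted from the reactant as the data set optimised it; unless something else is named they are given in electronic energy, in the gas phase, at B97-D3/def2-mSVP. The energies at B97-D3/def2-mSVP are those of the data set of Grambow, Pattanaik and Green; the set checked that the motion of the imaginary mode fits the bonds that change and reports no path followed down from the saddle point; bond orders, charges and any energy named at B3LYP-D3(BJ)/def2-SVP are ours, on the data set's geometries. Wanted are the barrier and, at the transition state, the lengths of C4-H2, N2-H2 and C4-C5.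

Let us read the structures. In the reactant, C4 is a methylene carbon that bears a methoxy group and is bonded to the carbonyl carbon C5. C5 in turn bears the amide nitrogen N2, and H2 is one of the hydrogens on N2. On the product side the former H2 sits on C4, which now belongs to dimethyl ether, and C5 and N2 stay with the oxygen in isocyanic acid. So C4-H2 forms, N2-H2 breaks and C4-C5 breaks. The atoms H2, N2, C5 and C4 are the corners of a ring of four atoms at the transition state.

How high is the climb? The forecaster reasoned that a hydrogen shifting inside so small a ring could not line up well with its two partners. It reasoned also that the electrons of the breaking carbon-carbon bond would have to be reorganised into new bonding between carbon and nitrogen. The forecaster thought that the methoxy group would matter only slightly, since its two effects on a negatively charged C4 should largely cancel. The carbonyl oxygen was expected to help by preparing C5 for its place in the cumulene. The calculation gives a barrier of 82.9 kcal/mol in electronic energy at B97-D3/def2-mSVP in the gas phase (above the reactant as the data set optimised it). On that number, the blind forecast of 78.0 kcal/mol for the barrier in electronic energy at B97-D3/def2-mSVP in the gas phase (above the reactant as the data set optimised it) came out 4.9 kcal/mol too low.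

What about the two sides of the step? The calculation gives a reaction energy of 3.9 kcal/mol in electronic energy at B97-D3/def2-mSVP in the gas phase (between the two sides as the data set optimised them). For the way back it gives a reverse barrier of 79.1 kcal/mol in electronic energy at B97-D3/def2-mSVP in the gas phase (above the products as the data set optimised them together, as one complex).

Now the geometry. The forecaster expected the carbon-carbon bond to be substantially broken at the saddle point. The hydrogen was expected to stand roughly between nitrogen and carbon, somewhat closer to the nitrogen. For reference, the calculation has C4-C5 at 1.53 Å in the reactant as the data set optimised it and N2-H2 at 1.01 Å. The saddle point shows 1.42 Å for C4-H2 and 1.31 Å for N2-H2 and 2.09 Å for C4-C5 at the transition state. For the new bond to hydrogen, the forecast of 1.45 Å for C4-H2 came out 0.03 Å too long, which counts as a hit. For the breaking bond between the carbons, the forecast of 2.15 Å for C4-C5 came out 0.06 Å too long, which counts as a hit.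

How far has each bond changed? A word on the measures: the charges are IAO charges and the bond orders are of Wiberg's kind, in the IAO basis, at B3LYP-D3(BJ)/def2-SVP on the data set's geometries. On each bond's share: C4-H2 stands at 34% of its change in bond order at the transition state, N2-H2 stands at 56% of its change in bond order, and C4-C5 stands at 64% of its change in bond order. Comparing the new bond with one breaking bond, at the transition state, C4-H2 is less advanced than C4-C5. The carbon that takes up the hydrogen is worth a look as well: the calculation finds C4 with a charge of -0.09 e in the reactant as the data set optimised it and then C4 with a charge of -0.26 e at the transition state.

In short: a barrier of 82.9 kcal/mol in electronic energy at B97-D3/def2-mSVP in the gas phase (above the reactant as the data set optimised it); C4-H2 at 1.42 Å and N2-H2 at 1.31 Å and C4-C5 at 2.09 Å at the transition state.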